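Which bonds have to be made and broken in `[H]/N=[C:8](/N[C:6](O)=[O:5])[CH:3]=O>>[H]/N=[C:8]1/N[C:6]1(O)[O:5][CH:3]=O`, and how does the barrier of this step stand among the steps of its class? What changes in this step is this: a carbon-carbon bond forms, a carbon-oxygen bond forms, a carbon-carbon bond breaks and a carbon-oxygen double bond becomes a single bond; the class of this step holds steps that start from one molecule, taken from two public data sets and computed anew, that share one pattern of such changes with it. The class takes in which changing bonds share an atom and leaves out all else in a structure; in size the members go up to 10 non-hydrogen atoms. The bonds to be made are C6-C8 and C3-O5, the bond to be broken is C8-C3, and C6-O5 drops to a single bond. The reactant is one open-chain molecule built on an amidine carbon, C8. This carbon carries a doubly bonded imino nitrogen, a formyl group whose carbon is C3, and a second nitrogen that bears one hydrogen. That second nitrogen links C8 to C6, the carbon of a carbamic acid group, where a hydroxyl group stands beside the carbonyl oxygen O5. C6 and C8 thus stand on either side of one nitrogen, with O5 on the one and C3 on the other. At the saddle point the reacting atoms C3, O5, C6 and C8 form a ring of four atoms. New in the product is a three-membered ring of C6, C8 and the linking nitrogen, with the imino group on C8 outside it. C6 now bears the hydroxyl group and O5, and O5 bears C3 as a formate ester group. Barriers from the minimum at the reactant end of the path, in electronic energy, in the gas phase, on geometries optimised at B3LYP-D3(BJ)/def2-SVP. +0.1 kcal/mol: by so much this step's barrier moves from M06-2X/def2-TZVP, 92.7 kcal/mol, to ωB97M-V/def2-TZVP, 92.8 kcal/mol. That move has a median of +0.6 kcal/mol in its class (119 steps computed alike) and runs from -1.3 kcal/mol to +2.0 kcal/mol in eight of ten: this step lies inside that span. A median move of +0.6 kcal/mol is less than the scatter around it: the allowance counts for more than the median; take the barrier at M06-2X/def2-TZVP of a next step computed alike and add the median of its class; the barrier at ωB97M-V/def2-TZVP should lie within 1.9 kcal/mol of that: the sum lay that near in eight of ten or more of the steps counted. If nothing is added, this step's barrier at M06-2X/def2-TZVP is 0.1 kcal/mol off the one at ωB97M-V/def2-TZVP; the sum with the median, 93.3 kcal/mol, is 0.5 kcal/mol off, within the allowance; on this step the median added makes the miss larger, not smaller. This step belongs to the 119 steps counted.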